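Two bonds are at stake in `c12c(c3c(c4[nH]c5ccccc5c14)c[n:3]c1ccccc13)C(NC2=O)=O.[CH3:7][Br:5]>>c1cccc2c1[n+:3]([CH3:7])cc1c3c(c4ccccc4[nH]3)c3c(C(NC3=O)=O)c21.[Br-:5]`: N3-C7 forms and C7-Br5 breaks. The step is a displacement of halide from an alkyl halide by the ring nitrogen of a pyridine-type ring. What can be read off the drawing is limited. In the reactants N3 is a neutral ring nitrogen with two ring neighbours, and C7 carries the bromine. In the products N3 bears the methyl group and a formal positive charge, and Br5 stands alone as bromide. None of this gives an energy, so a sceptic has to ask what "the barrier" of this step refers to. How high is the saddle point, in which kind of energy, and counted from where?

Each of these questions needs a convention before a number means anything, and the first is this: the scale is gas-phase electronic energy, from the isolated molecules, unless noted. The source of both geometries and energies is OrbMol v2 (a neural network potential). On that footing the saddle point of this step carries a barrier of 28.5 kcal/mol above the separate molecules, in electronic energy. The path was followed from one initial conformer.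

What does that number become when the kind of energy changes? The free energy used here needs its treatment of low modes named. After Grimme, each vibration's entropy lies between that of a harmonic oscillator and that of a free rotor, the softer the vibration the closer to the rotor, while zero-point energy and enthalpy stay harmonic. In free energy (1 atm, 298 K, Grimme's treatment of low modes), the barrier from the separated molecules is 12.7 kcal/mol higher than in electronic energy. The count now stands at a barrier of 41.2 kcal/mol above the separate molecules, in free energy.

What remains to be known is the zero. The two partners can also be taken as one pair instead of two separate molecules. Back with the bare electronic energy, the same saddle point then carries a barrier of 30.8 kcal/mol above the complex of both partners, in electronic energy. From the partners' complex the electronic barrier is 2.3 kcal/mol higher than from the isolated molecules. With both choices changed at once, the figure for this one saddle point is a barrier of 33.7 kcal/mol above the two partners' complex, in free energy. The potential was trained to match ωB97M-V/def2-TZVPD.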